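Start with what sits on the reacting atoms in `n1n(cnc1NC(=O)c1ccc(-[c:7]2[n:1][n:2][c:5](C)[n:3][n:10]2)cc1)Cc1ccc(c(F)c1)F.[CH2:8]=[CH:11]OC>>c1c([C@:7]23[N:1]=[N:2][C@@:5](C)([N:3]=[N:10]3)[C@H:11](OC)[CH2:8]2)ccc(c1)C(=O)Nc1ncn(n1)Cc1ccc(c(F)c1)F`. You can read it straight off the drawing. C5 carries a methyl group. C7 carries a benzene ring, and that ring bears an amide whose nitrogen is joined to a triazole with a difluorobenzyl group on it. Both carbons have ring nitrogens as neighbours: N2 and N3 at C5, N1 and N10 at C7. In the other reactant, C11 carries the methoxy group and C8 is a methylene end.

This is a cycloaddition of an alkene to a tetrazine, as far as the bicycle that still holds nitrogen.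

What has to change? Compare the two sides and you see that C7-C8 and C5-C11 form. In the product, N2-N1 and N10-N3 are drawn as double bonds, and C8-C11 has dropped from a double to a single bond. So the aryl-bearing carbon pairs with the methylene end, and the methyl-bearing carbon pairs with the methoxy-bearing one.

Now the questions. How long are the new bonds at the transition state, and have both come equally far? Which partner gives electrons? The source of geometries and energies is OrbMol v2 (a neural network potential). The potential stands in for ωB97M-V/def2-TZVPD. A small network trained on similar steps at the potential's target DFT level corrected both geometries and energies.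

Take the distances. The optimised structure has 2.00 Å for C7-C8 and 2.20 Å for C5-C11 at the saddle. Set beside these, the new bonds show a C7-C8 length of 1.55 Å at the product end and a C5-C11 distance of 1.56 Å in the path's last minimum.

A word on terms: GFN2-xTB supplied the Wiberg bond orders and the charges. The two new bonds have a C7-C8 bond order of 0.41 at the transition state and a C5-C11 bond order of 0.25. What about the old alkene bond? It has a C8-C11 bond order of 1.43. And the ring? Around C7 you find an N1-C7 bond order of 1.19 and a C7-N10 bond order of 1.17. Around C5 you find a C5-N2 bond order of 1.24 and a C5-N3 bond order of 1.24. The nitrogen pairs have an N2-N1 bond order of 1.54 and an N10-N3 bond order of 1.56.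

Who gives electrons? In the calculation, the methyl vinyl ether has given up electron density at the saddle point, and the substrate has taken up electron density at the transition state.

What is the barrier? Note that energies are gas-phase electronic energy, counted from the isolated molecules.

The computation returns a 15.2 kcal/mol barrier for this step. And where does the step finish? It comes out with a -16.8 kcal/mol reaction energy between the isolated, relaxed molecules of the two sides. One starting conformer lies behind the barrier.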